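The reactant `CC1(C)[O:2][CH2:7]1` is a three-membered ring made of one oxygen and two carbons. One ring carbon carries two methyl groups; the other, C7, carries the two hydrogens H7a and H7b and is bonded directly to O2. In the products, `CC1(C)[O+:2]=[C-:7]1` and `[H][H]`, both hydrogens have left C7. C7-H7a breaks, C7-H7b breaks, and H7a-H7b forms, so the hydrogen molecule comes from a single carbon. As drawn, the ring that remains has a positive formal charge on O2 and a negative one on C7. The methyl groups sit on the ring carbon that takes no part in these changes.

From the structures alone, the forecaster reasoned that no neighbouring group could assist the departing hydrogens. It reasoned that the cost would therefore be that of two bonds from carbon to hydrogen set against one new bond between the hydrogens. Support from the oxygen lone pair was expected to arrive only once the hydrogens were on their way out, and the forecaster judged this kind of elimination to be among the hardest unimolecular steps. The forecaster thought the products would lie high above the reactant, so that the transition state should look like the products. The geometry was expected to be unsymmetrical, with C7-H7b stretching ahead of C7-H7a. The forecaster pictured a single transition state with no intermediate.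

Following the path requires two conventions. On energies, unless something else is named, an energy here is an electronic energy at B3LYP-D3(BJ)/def2-SVP in the gas phase, and a barrier is counted from the minimum at the reactant end of the path. On bonding, bond orders are Wiberg bond orders in the IAO basis.

The place to begin is near the reactant end of the stretch, with attention to the three atoms C7, H7a and H7b and the distances among them: 7% into the stretch of the path in which the bonds change, the electronic energy at B3LYP-D3(BJ)/def2-SVP in the gas phase stands at 75.3 kcal/mol above the minimum at the reactant end of the path; H7a-H7b is 1.35 Å long (bond order 0.03), C7-H7a is 1.47 Å long (0.83), C7-H7b is 1.10 Å long (0.88). Judged by these lengths, the guess that C7-H7b would stretch ahead of C7-H7a does not hold.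

The next question is how high the path goes. At its top the calculation finds a barrier of 91.4 kcal/mol in electronic energy above the minimum at the reactant end of the path at B3LYP-D3(BJ)/def2-SVP in the gas phase. A single-point evaluation on the same geometry yields a barrier of 95.0 kcal/mol in electronic energy above the minimum at the reactant end of the path at ωB97M-V/def2-TZVP//B3LYP-D3(BJ)/def2-SVP in the gas phase. On the height, the blind forecast of 88.0 kcal/mol for the barrier in electronic energy above the minimum at the reactant end of the path at B3LYP-D3(BJ)/def2-SVP in the gas phase was 3.4 kcal/mol too low.

Where along the bond changes does this top lie? The transition state comes at 29% of the stretch of the path in which the bonds change. With regard to its position, the blind forecast that the transition state would be late does not hold: judged by how far the bond changes have come, the transition state is early.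

How do the two bonds at C7 stand relative to each other? For one of them, C7-H7a is half changed at 37% of the stretch of the path in which the bonds change; for its partner, C7-H7b is half changed at 41% of that stretch. The blind forecast that C7-H7b would change before C7-H7a along the path has the numbers leaning against it: they put C7-H7a ahead, though not by enough on every measure for a firm call.

What remains is the product end, where the thing to look at is the separation of the hydrogen pair from C7: 99% into the stretch of the path in which the bonds change, the electronic energy at B3LYP-D3(BJ)/def2-SVP in the gas phase stands at 73.4 kcal/mol above the minimum at the reactant end of the path; H7a-H7b is 0.78 Å long (bond order 0.93), C7-H7a is 2.70 Å long (0.06), C7-H7b is 2.05 Å long (0.06).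

Concerning the overall course of the path, the blind forecast that the path would run in one stage holds: along the path the bonds change in one stage.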